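`C[C:3](C(F)(F)F)=[CH2:1].Fc1c(F)c(F)c([C:2](=[O:10])[O:6][OH:5])c(F)c1F>>C[C@@:3]1(C(F)(F)F)[CH2:1][O:5]1.Fc1c(F)c(F)c([C:2]([OH:10])=[O:6])c(F)c1F`

`C[C:3](C)=[CH2:1].Fc1c(F)c(F)c([C:2](=[O:10])[O:6][OH:5])c(F)c1F>>C[C:3]1(C)[CH2:1][O:5]1.Fc1c(F)c(F)c([C:2]([OH:10])=[O:6])c(F)c1F`

One class holds both reactions shown: taken from left to right as drawn, either one is an epoxidation of an alkene by a peracid (the Prilezhaev reaction).

Both reactions share one peracid and one alkene framework. Each left-hand side holds the peracid, in which a pentafluorophenyl ring stands on C2, C2 is double-bonded to O10 and single-bonded to O6, O6 is bonded to O5, and O5 to H5. Beside it stands an alkene whose methylene end C1 is double-bonded to C3, and C3 also bears a methyl group. Each right-hand side holds an epoxide, a three-membered ring, and pentafluorobenzoic acid. In the epoxide, O5 bridges C1 and C3. In the acid, O6 is the carbonyl oxygen on C2, and O10 is the hydroxyl oxygen, bonded to the former H5. The right-hand side has three bonds that the left-hand side lacks: C1-O5, C3-O5 and H5-O10. Two bonds are gone: O5-H5 and O5-O6. C1-C3 drops to a single bond, C2-O10 drops to a single bond, and O6-C2 rises to a double bond. The one group that is changed stands on C3: the trifluoromethyl member carries a trifluoromethyl group there, the methyl member a methyl group. On the left-hand side this group sits directly on an alkene carbon whose bonds change. On the right-hand side it sits on that same atom, a ring carbon of the epoxide bonded to O5 and C1.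

Reactants and products keep their gas-phase structures, and the solvent model is applied to these in a single-point calculation; lower means more negative or less positive, and a lower member is named only where the two differ by more than 1.0 kcal/mol; right-hand side less left-hand side, taken between the separate, relaxed molecules of the two sides: that is either member's reaction energy; only the medium changes; the reaction energies stay electronic and at B3LYP-D3(BJ)/def2-SVP.

The trifluoromethyl member's reaction energy in the gas phase amounts to -49.6 kcal/mol, the methyl member's to -50.7 kcal/mol; the methyl member's reaction energy is the lower of the two, by 1.1 kcal/mol.

The trifluoromethyl member has a reaction energy of -51.2 kcal/mol in a conductor-like polarizable continuum model of toluene, the methyl member one of -52.5 kcal/mol; the two differ by 1.3 kcal/mol, with the methyl member the lower.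

Run the methyl member's reaction forwards and the trifluoromethyl member's backwards, on paper: the energy of that exchange is the methyl member's reaction energy less the trifluoromethyl member's.

The shifts from the gas phase to the conductor-like model of toluene are -1.6 kcal/mol (the trifluoromethyl member) and -1.8 kcal/mol (the methyl member); the difference was -1.1 kcal/mol and becomes -1.3 kcal/mol: a change of 0.2 kcal/mol.

For this class the count runs over 570 pairs, which draw on 412 reactions: a pair's difference changes by a median of 0.2 kcal/mol, against 1.5 kcal/mol for a reaction energy alone, both as sizes; in eight pairs out of ten the change is 0.5 kcal/mol or less; a lower member is named in the gas phase in 314 pairs; in the conductor-like model of toluene that member stays lower in 302, gives way in none, and the call is too close in 12; this pair was itself counted.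

If a further pair from the class is to be judged, the difference in the conductor-like model of toluene can be put equal to the one in the gas phase, a rule that is off by 0.5 kcal/mol or less eight times out of ten; the lower member stays the lower in 302 of 314 pairs that can be ranked; one reaction energy alone shifts by 1.5 kcal/mol in the median, at least double the 0.2 kcal/mol of a difference; what is measured is the change of medium, not the error of the continuum model.

For this pair the rule is off by 0.2 kcal/mol, a miss within the 0.5 kcal/mol that covers eight pairs in ten; and the methyl member keeps the lower reaction energy from the gas phase to the conductor-like model of toluene.

How often such an estimate holds was counted on some computed cases of the class; for further cases it may hold less often.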